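`c1csc([C:9]#[N+:5][O-:4])c1.C[C:2]#[C:7]Br`

Let us put on the board the ring of five atoms in which the bonds change: C9, N5 and O4 in a row, then C7 and C2 closing back to C9. The reaction as drawn is `c1csc([C:9]#[N+:5][O-:4])c1.C[C:2]#[C:7]Br>>C[c:2]1[c:9](-c2cccs2)[n:5][o:4][c:7]1Br`. As drawn, from left to right, this step is a 1,3-dipolar cycloaddition of a nitrile oxide to an alkyne. Partner A is `[O-:4][N+:5]#[C:9]c1cccs1`, which bears O4, N5 and C9, and partner B is `C[C:2]#[C:7]Br`, which bears C2 and C7.

Two bonds form, C9-C2 and O4-C7, and each joins one partner to the other. What sits on these atoms? C9 carries a thiophene ring, C2 a methyl group and C7 a bromine atom. O4 bears the formal negative charge, beside N5 with the formal positive charge. C9-N5 is drawn as a triple bond in partner A and C2-C7 as a triple bond in partner B, and in the product both stand inside the new five-membered ring.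

Several things are open for us. Do the two new bonds arise in one stage or in two? Which partner gives electrons? What does it cost to bend each partner into shape? How high is the climb, and where does the step end?

Now the saddle point itself, and the two forming bonds. The optimised structure has 2.28 Å for C9-C2 and 2.29 Å for O4-C7 at the transition state. The new ring has C9-C2 at 1.44 Å at the product end of the path and O4-C7 at 1.34 Å. By bond order is meant the Wiberg bond order in the IAO basis, by charge the IAO charge, at B3LYP-D3(BJ)/def2-SVP. Which of the two new bonds has come further? Here we find a bond order of 0.23 for C9-C2 at the transition state and a bond order of 0.20 for O4-C7. C9-C2 stands at 19% of its change in bond order, and O4-C7 stands at 17% of its change in bond order. C9-C2 and O4-C7 are about equally far along at the transition state, with a synchronicity of 0.94 at the transition state. The bonds inside the partners stand at a bond order of 1.43 for N5-O4 at the transition state, a bond order of 2.05 for C9-N5 and a bond order of 2.51 for C2-C7. Where does this put the saddle point between the two ends of the path? The transition state is early, and along the path the bonds change in one stage.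

We turn to the electrons. The saddle point carries a net charge of 0.01 e on partner A at the transition state, with a net charge of -0.01 e on partner B at the transition state. The frontier orbitals speak to the same question: the gap from the HOMO of partner B to the LUMO of partner A at B3LYP-D3(BJ)/def2-SVP, 5.2 eV, is smaller than the gap from the HOMO of partner A to the LUMO of partner B at B3LYP-D3(BJ)/def2-SVP, 6.6 eV.

Next, the energies. The setting, unless another is named: free energy (harmonic, 1 M), ωB97X-D/def2-TZVP//B3LYP-D3(BJ)/def2-SVP, the gas phase, with a barrier measured from the complex of the two partners. What does the bending cost each partner? The electronic distortion energy of partner A at B3LYP-D3(BJ)/def2-SVP in the gas phase, 16.6 kcal/mol, is larger than that of partner B, 9.4 kcal/mol. In the electronic balance of the saddle point, the 16.6 kcal/mol of electronic energy to distort partner A, the 9.4 kcal/mol of electronic energy to distort partner B and the electronic interaction energy of -12.8 kcal/mol between them add up to the barrier of 13.2 kcal/mol in electronic energy above the separated molecules at B3LYP-D3(BJ)/def2-SVP in the gas phase. And the climb itself? The calculation gives a barrier of 26.7 kcal/mol in free energy (harmonic, 1 M) above the complex of the two partners at ωB97X-D/def2-TZVP//B3LYP-D3(BJ)/def2-SVP in the gas phase. The step ends with a reaction energy that comes to -69.0 kcal/mol in free energy (harmonic, 1 M) between the minima at the two ends of the path at ωB97X-D/def2-TZVP//B3LYP-D3(BJ)/def2-SVP in the gas phase.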